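In `FC(F)(F)/[CH:4]=[CH:7]/[CH:1]=[CH2:5].C[C:3]#[C:6]C#N>>C[C:3]1=[C:6](C#N)[CH2:5][CH:1]=[CH:7][C@@H:4]1C(F)(F)F`, the trifluoromethyl group sits on C4, one terminus of the diene `[CH2:5]=[CH:1]/[CH:7]=[CH:4]/C(F)(F)F`, and the other terminus, C5, is a methylene end. In the alkyne `C[C:3]#[C:6]C#N`, C3 carries the methyl group and C6 carries the cyano group. C5-C6 and C4-C3 are the new bonds, and they close a ring of six atoms. C1-C7 rises to a double bond, while C5-C1 and C7-C4 each drop to a single bond and C3-C6 drops from a triple to a double bond.

The step drawn here, read from left to right, is a Diels-Alder reaction with an alkyne as the dienophile.

The forecaster reasoned that the trifluoromethyl group would make the diene a poor electron donor. The forecaster argued that the cyano group would activate the alkyne, while the methyl group on C3 would partly offset that activation. An alkyne should also be a somewhat slower dienophile than a comparable alkene, and the forecaster concluded that the barrier should be raised on both counts. The forecaster reasoned that trading pi bonds for sigma bonds would be strongly exothermic, and that lost conjugation would consume part of that driving force.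

Energies are given in electronic energy at ωB97M-V/def2-TZVP//B3LYP-D3(BJ)/def2-SVP in the gas phase and a barrier is counted from the separated molecules, unless something else is named. The calculation finds a 24.3 kcal/mol barrier at ωB97M-V/def2-TZVP//B3LYP-D3(BJ)/def2-SVP in the gas phase, in electronic energy, above the separated molecules. The blind forecast of 26.0 kcal/mol for the barrier in electronic energy above the separated molecules at ωB97M-V/def2-TZVP//B3LYP-D3(BJ)/def2-SVP in the gas phase lies 1.7 kcal/mol over the calculated value and counts as a hit.

The same saddle point can be quoted in other kinds of energy. With zero-point energy included, the count stands at a 25.7 kcal/mol barrier at ωB97M-V/def2-TZVP//B3LYP-D3(BJ)/def2-SVP in the gas phase, in electronic energy with zero-point energy, above the separated molecules. Enthalpy yields a 24.9 kcal/mol barrier at ωB97M-V/def2-TZVP//B3LYP-D3(BJ)/def2-SVP in the gas phase, in enthalpy, above the separated molecules. Free energy brings a 38.3 kcal/mol barrier at ωB97M-V/def2-TZVP//B3LYP-D3(BJ)/def2-SVP in the gas phase, in free energy (harmonic, 1 atm), above the separated molecules. Treating the low modes after Grimme yields a 38.7 kcal/mol barrier at ωB97M-V/def2-TZVP//B3LYP-D3(BJ)/def2-SVP in the gas phase, in free energy (low modes after Grimme, 1 atm), above the separated molecules.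

A standard state is the reference at which each species is counted in a free energy, and for dissolved molecules it is a fixed concentration in place of a fixed gas pressure. On that footing the harmonic treatment yields a 36.4 kcal/mol barrier at ωB97M-V/def2-TZVP//B3LYP-D3(BJ)/def2-SVP in the gas phase, in free energy (harmonic, 1 M), above the separated molecules. The low-mode treatment then brings a 36.8 kcal/mol barrier at ωB97M-V/def2-TZVP//B3LYP-D3(BJ)/def2-SVP in the gas phase, in free energy (low modes after Grimme, 1 M), above the separated molecules.

The count can also start elsewhere, at the minimum that the two partners form at the reactant end of the path. From there the calculation has a 25.9 kcal/mol barrier at ωB97M-V/def2-TZVP//B3LYP-D3(BJ)/def2-SVP in the gas phase, in electronic energy, above the complex of the two partners. The free energy from that complex stands at a 31.1 kcal/mol barrier at ωB97M-V/def2-TZVP//B3LYP-D3(BJ)/def2-SVP in the gas phase, in free energy (harmonic, 1 atm), above the complex of the two partners.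

The path ends in the product. The step closes with a reaction energy of -61.3 kcal/mol at ωB97M-V/def2-TZVP//B3LYP-D3(BJ)/def2-SVP in the gas phase, in electronic energy, between the minima at the two ends of the path. The geometry method records a reaction energy of -58.4 kcal/mol at B3LYP-D3(BJ)/def2-SVP in the gas phase, in electronic energy, between the minima at the two ends of the path. The two sides apart show a reaction energy of -62.9 kcal/mol at ωB97M-V/def2-TZVP//B3LYP-D3(BJ)/def2-SVP in the gas phase, in electronic energy, between the separate, relaxed molecules of the two sides. The blind forecast of -48.0 kcal/mol for the reaction energy in electronic energy between the separate, relaxed molecules of the two sides at ωB97M-V/def2-TZVP//B3LYP-D3(BJ)/def2-SVP in the gas phase lies 14.9 kcal/mol over the calculated value.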